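The forecaster could see two drawn molecules, the ring they close to, the list of bonds that change, and the method that was going to be used. It could see no energy, no distance and no bond order. The whole step reads `N[C:7](O)=[O:2].[H]/[N:9]=[C:5](/C)N>>C[C:5]1(N)[O:2][C:7](N)(O)[NH:9]1`, and partner A is `N[C:7](=[O:2])O`, which bears O2 and C7, and partner B is `[H]/[N:9]=[C:5](/C)N`, which bears C5 and N9.

What do the drawings alone say? N9-C7 forms and C5-O2 forms, so a ring of four atoms closes. C7 bears an amino group and a hydroxyl group. C5 bears an amino group and a methyl group. The two double bonds of the starting molecules are drawn as single bonds in the product.

Which new bond would be further along at the saddle point? The forecaster reasoned that N9 with its lone pair should attack the carbonyl carbon C7. It expected that contact to be somewhat stretched against an ordinary single bond at the transition state. The forecaster thought that C5 would be a poor target for the oxygen, so the second contact should still be long there.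

How high would the climb be? The forecaster argued that closing four atoms into a ring from two double bonds should be costly. It reasoned that the gas phase would offer nothing to steady the separation of charge, so the cost should stay large.

Where on the path would the saddle point lie? The forecaster pictured one bond nearly made and the other partly made, and it judged that the average of the two should place the transition state midway.

Now the geometry that the calculation gives. The saddle point is a ring of four reacting atoms and has a single imaginary frequency of 355i cm-1. In it the calculation finds N9-C7 at 1.54 Å and C5-O2 at 2.12 Å at the transition state. For reference, the closed ring shows an N9-C7 distance of 1.45 Å at the product end of the path and a C5-O2 distance of 1.48 Å.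

How far has each bond come? Here a convention is needed: the bond orders are of Wiberg's kind, in the IAO basis and the charges are IAO charges, at B3LYP-D3(BJ)/def2-SVP. By that count, N9-C7 has covered 83% of the way to its product bond order at the transition state, and C5-O2 has covered 27% of the way to its product bond order. As for the course of the path, the path has a single stage, and along the path N9-C7 changes before C5-O2. The motion across the saddle point is shared out unevenly: of the stretching of the two forming bonds in the imaginary mode, C5-O2 makes up 89%.

What happens to the charges on the way? On the oxygen the calculation gives O2 with a charge of -0.55 e at the reactant end of the path and then O2 with a charge of -0.72 e at the transition state. On the amidine carbon it gives C5 with a charge of 0.30 e at the reactant end of the path and then C5 with a charge of 0.41 e at the transition state.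

How high is the climb? For the energies, the level is ωB97M-V/def2-TZVP//B3LYP-D3(BJ)/def2-SVP in the gas phase and the energies are given in electronic energy, unless something else is named; a barrier is counted from the separated molecules. The calculation gives a 38.9 kcal/mol barrier in electronic energy above the separated molecules at ωB97M-V/def2-TZVP//B3LYP-D3(BJ)/def2-SVP in the gas phase. A check with other functionals is at hand: on this one geometry the barrier in electronic energy above the separated molecules in the gas phase comes to 38.8 kcal/mol at B3LYP-D3(BJ)/def2-SVP, 41.2 kcal/mol at M06-2X/def2-TZVP and 38.9 kcal/mol at ωB97M-V/def2-TZVP.

What is the climb made of? Splitting it between the two molecules, the 58.3 kcal/mol of electronic energy to distort partner A, the 10.4 kcal/mol of electronic energy to distort partner B and the electronic interaction energy of -29.9 kcal/mol between them add up to the barrier of 38.8 kcal/mol in electronic energy above the separated molecules at B3LYP-D3(BJ)/def2-SVP in the gas phase.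

There remain the verdicts, item by item. On the nitrogen-carbon contact: the blind forecast of 1.62 Å for N9-C7 at the transition state came out 0.08 Å too long, which counts as a hit. On the carbon-oxygen contact: the forecast of 2.05 Å for C5-O2 came out 0.07 Å too short, which counts as a hit. On the position of the saddle point, for which on average the two forming bonds stand at 55% of their change in bond order: the blind forecast that the transition state would be central holds: this is a central transition state. On the energy: the blind forecast of 38.0 kcal/mol for the barrier in electronic energy above the separated molecules at ωB97M-V/def2-TZVP//B3LYP-D3(BJ)/def2-SVP in the gas phase came out 0.9 kcal/mol too low, which counts as a hit.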